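`F[C@@H:6]1[CH:7]=[CH:5][O:2]1>>F/[CH:6]=[CH:7]/[CH:5]=[O:2]`

`C[Si](C)(C)[C@H:6]1[CH:7]=[CH:5][O:2]1>>C[Si](C)(C)/[CH:6]=[CH:7]/[CH:5]=[O:2]`

One class holds both reactions shown: taken from left to right as drawn, either one is a four-electron ring opening of a 2H-oxete.

Both reactions share one ring on the left-hand side and one open chain on the right-hand side. The ring has four members, O2, C5, C7 and C6; the chain runs from C6 through C7 and C5 to O2, and ends in a carbonyl group at C5. In the fluoro member and the trimethylsilyl member alike, the ring bond O2-C6 breaks, C7-C6 rises to a double bond, O2-C5 rises to a double bond, and C5-C7 drops to a single bond. The one group changed is the one on C6: a fluorine atom in the fluoro member, a trimethylsilyl group, bound through its silicon, in the trimethylsilyl member. On the left-hand side that group sits directly on C6, a ring carbon whose bonds change and the one that carries O2. On the right-hand side it sits on the same atom, now the end of the chain and one end of the new C6-C7 double bond.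

Reactants and products keep the structures optimised at B3LYP-D3(BJ)/def2-SVP, at whichever level their energy is computed; a difference of 1.0 kcal/mol or less is too close to call; above that, the lower reaction energy is the more negative or less positive one; the four reaction energies are electronic energies, computed for the gas phase; either member's reaction energy is a difference between the reactant and the product, each at its lowest located minimum: right-hand side less left-hand side. At B3LYP-D3(BJ)/def2-SVP the fluoro member shows a reaction energy of -26.8 kcal/mol, the trimethylsilyl member one of -30.5 kcal/mol: a difference of 3.7 kcal/mol, and the trimethylsilyl member lies lower. Taken at B3LYP-D3(BJ)/def2-TZVP, the reaction energy is -28.0 kcal/mol in the fluoro member's case and -32.6 kcal/mol in the trimethylsilyl member's; the difference comes to 4.6 kcal/mol, and the lower value belongs to the trimethylsilyl member. The difference, the trimethylsilyl member's reaction energy less the fluoro member's, is itself a reaction energy: that of a formal exchange, the trimethylsilyl member's reaction run forwards and the fluoro member's run backwards. On going from B3LYP-D3(BJ)/def2-SVP to B3LYP-D3(BJ)/def2-TZVP the reaction energy of the fluoro member shifts by -1.2 kcal/mol, the one of the trimethylsilyl member by -2.1 kcal/mol; the difference between the two changes by 0.9 kcal/mol, from -3.7 kcal/mol to -4.6 kcal/mol. For this class the count runs over 368 pairs, which draw on 264 reactions: a pair's difference changes by a median of 0.6 kcal/mol, against 0.9 kcal/mol for a reaction energy alone, both as sizes; in eight pairs out of ten the change is 1.2 kcal/mol or less; of 303 pairs with a lower member at B3LYP-D3(BJ)/def2-SVP, that member is still the lower at B3LYP-D3(BJ)/def2-TZVP in 286, the other one in none, and the call is too close in 17; that count includes this pair. Given a further pair from this class, the difference at B3LYP-D3(BJ)/def2-SVP is kept as the estimate at B3LYP-D3(BJ)/def2-TZVP, with 1.2 kcal/mol either way covering eight cases out of ten; of the 303 ranked pairs the ranking survives in 286; one reaction energy alone shifts by 0.9 kcal/mol in the median, more than the 0.6 kcal/mol of a difference but short of double; the counts compare one setting with the other and give no verdict on either level. For this pair the rule is off by 0.9 kcal/mol, a miss within the 1.2 kcal/mol that covers eight pairs in ten; the trimethylsilyl member stays the lower member, at B3LYP-D3(BJ)/def2-SVP and at B3LYP-D3(BJ)/def2-TZVP.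

How often such an estimate holds was counted on some computed cases of the class; for further cases it may hold less often.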